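`CCC(=O)/[CH:8]=[S+:2]/[O-:3].CS[CH:6]=[CH2:5]`

Two bonds have to be made, C8-C6 and O3-C5, and we write the reaction on the board with its labels: `CCC(=O)/[CH:8]=[S+:2]/[O-:3].CS[CH:6]=[CH2:5]>>CCC(=O)[C@@H:8]1[S:2][O:3][CH2:5][C@@H:6]1SC`

As drawn, from left to right, this step is a 1,3-dipolar cycloaddition of a sulfine (a thiocarbonyl oxide) to an alkene. This sulfine has two forms, and this step starts from the one with the larger group on carbon across from the oxygen; its barrier and reaction energy count from that form alone.

Now let us read the drawing slowly, from left to right. On the left, C8 carries one hydrogen and the carbonyl group with its ethyl chain, and it is double-bonded to S2. S2 bears the positive charge and is joined to O3, which bears the negative charge. In the alkene, C6 carries the methylthio group and one hydrogen, and C5 is the methylene end. On the right of the arrow, C8 is bonded to C6 and O3 to C5, and we count a ring of five atoms: C8, S2, O3, C5 and C6. C8-S2 drops to a single bond in the drawing, and C6-C5 drops to a single bond as well. The carbonyl group stays on C8 and the methylthio group stays on C6, side by side on neighbouring ring atoms.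

Let us fix our terms and then walk along the path. Unless something else is named, an energy here is an electronic energy at B3LYP-D3(BJ)/def2-SVP in the gas phase and a barrier is counted from the complex of the two partners. The bond orders are of Wiberg's kind, in the IAO basis and the charges are IAO charges. Along the path the bonds change in one stage.

In the calculation, with our eye on the pairs C8 and C6, O3 and C5, once 4% of the stretch of the path in which the bonds change lies behind, the electronic energy at B3LYP-D3(BJ)/def2-SVP in the gas phase has come to 5.7 kcal/mol above the complex of the two partners; C8-C6 measures 2.77 Å (bond order 0.05), O3-C5 measures 2.46 Å (0.08).

The transition state in the calculation is endo, with the methylthio group as the reference group on the alkene, and s-trans at the carbonyl group on C8; its reacting atoms form a ring of five atoms. How high does it stand? The climb comes out as a 16.1 kcal/mol barrier at B3LYP-D3(BJ)/def2-SVP in the gas phase, in electronic energy, above the complex of the two partners. Right beside it stands a 25.3 kcal/mol barrier at ωB97M-V/def2-TZVP//B3LYP-D3(BJ)/def2-SVP in the gas phase, in electronic energy, above the complex of the two partners.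

Where does the transition state lie? 46% of the stretch of the path in which the bonds change lies before the transition state. How far have the two forming bonds come there? The two forming bonds have made 38% of their change in bond order at the transition state, on average: by that measure (under 40% early, over 60% late) it is early; where it lies on the way, in per cent of the stretch, is another measure. At the transition state we look at C8-C6 and O3-C5 once more: once 46% of the stretch of the path in which the bonds change lies behind, the electronic energy at B3LYP-D3(BJ)/def2-SVP in the gas phase has come to 16.1 kcal/mol above the complex of the two partners; C8-C6 measures 2.35 Å (bond order 0.31), O3-C5 measures 1.96 Å (0.44).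

From the point at 46% of that stretch the energy has 49.8 kcal/mol yet to fall to the minimum at the product end of the path. Across the step as drawn, the calculation gives a reaction energy of -33.7 kcal/mol at B3LYP-D3(BJ)/def2-SVP in the gas phase, in electronic energy, between the minima at the two ends of the path. A basis as small as def2-SVP describes oxidised sulfur poorly. On the same geometries the more reliable ωB97M-V/def2-TZVP gives this step a reaction energy of -29.8 kcal/mol.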